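`[N:6]1([C:5](=[O:1])[CH2:2]N)[CH2:4]c2n(c(Nc3ccc(cc3)F)c(-c3ccc(cc3)F)n2)C[C:3]1(C)C`

The part that moves is C5-N6, the bond between the carbonyl carbon C5 and the ring atom N6, and you asked what it costs to turn it. Here is the molecule: `[N:6]1([C:5](=[O:1])[CH2:2]N)[CH2:4]c2n(c(Nc3ccc(cc3)F)c(-c3ccc(cc3)F)n2)C[C:3]1(C)C`. No bond forms or breaks: this is a turn about the carbon-nitrogen bond in a tertiary amide. N6 sits in a six-membered ring fused to an imidazole ring, and its ring neighbours are C3, which carries two methyl groups, and C4, a methylene attached to the imidazole ring. C5 carries O1 and C2, and C2 bears an amino group. The side of O1 is held by C3 in the starting form and by C4 in the final form. The source of both geometries and energies is OrbMol v2 (a neural network potential).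

The forecaster worked from the drawing and the motion alone. The forecaster judged the starting form the favoured one, because O1 is much smaller than a substituted methylene and C3 with its methyls met little resistance beside it. In the final form, the forecaster reasoned, C3 and its methyls pressed against C2 and its amino group, and the fairly rigid ring offered little escape, although the aminomethyl arm could turn away and the ring could flex. The forecaster therefore placed the end somewhat above the start. The barrier was judged to fall somewhat below that of an unhindered tertiary amide, since crowding at nitrogen already strained the planar start, the twisted saddle relieved part of that strain, and the gas phase gave no polar help to the charge-separated ground state. A weak internal contact from the amino group was thought to change little. At the saddle the forecaster pictured conjugation lost and the nitrogen pyramidalised, with the axis stretched and the bulky substituent helping.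

Now for the calculation. The potential was trained to match ωB97M-V in def2-TZVPD. Follow the turn by its angles first. The dihedral angle O1-C5-N6-C4 moves from about 175° through 63° at the top of the barrier to about -5°. The torsion angle O1-C5-N6-C3 reads -65° at the top of the barrier, against about 0° in the starting form and about 180° in the final form. Values are gas-phase electronic energy, counted from the first minimum. The turn passes over a saddle point 9.8 kcal/mol above the start. The barrier belongs to a single starting conformer. The guess for the barrier, 16.0 kcal/mol, ended up 6.2 kcal/mol too high. The end lies 3.4 kcal/mol above the start. The forecast of 2.5 kcal/mol for the end minus the start proved 0.9 kcal/mol too low. That leaves 6.4 kcal/mol for the reverse step. Now look at the bond itself. C5-N6 runs from 1.37 Å in the starting form to 1.44 Å at the top of the barrier and to 1.37 Å in the final form. For the axis at the transition state the guess, 1.44 Å, equals what was computed. The surroundings of the bond complete the picture. The sum of the three bond angles at N6 goes from 360° in the starting form to about 335° at the top of the barrier and to 360° in the final form. At the top of the barrier both groups on N6 lean toward O1, one on each face of the carbonyl plane. C5-O1 is 1.22 Å in the starting form, 1.20 Å at the top of the barrier and 1.22 Å in the final form. C5-C2 is 1.54 Å in the starting form, 1.51 Å at the top of the barrier and 1.53 Å in the final form. One last note. Just one of the two paths over the top was calculated.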